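Which bonds change in this step, and how high is its barrier?

Start with the groups in the drawing, `C[N:5]([N:2]=[C:8]=O)[CH:6](C)C>>C[N:5]1[C:8](=O)[N:2]1[CH:6](C)C`. On the left, N5 carries three substituents: a methyl group, an isopropyl group attached through its C6, and N2. C6 bears one hydrogen and two methyl groups. N2 has a single bond to N5 and a double bond to C8, and C8 is the central carbon of an isocyanate group, with a double bond to its oxygen as well.

What is called its class here: steps of two public data sets, computed anew, whose bonds form, break and change in order between the same elements and in the same pattern as this one's.

Now to the account of the step itself. Both sides of the drawing hold the same atoms, and neither side shows a formal charge, so a single neutral molecule is reorganising here. In the reactant, C8 has no bond to N5, and C6 has no bond to N2. Two bonds form and one breaks. The C6-N5 bond breaks, and this detaches the isopropyl group from N5. The C6-N2 bond forms, with C6 keeping its hydrogen and its two methyl groups. The N5-C8 bond forms in the same step. The N2-C8 bond drops to a single bond. The nitrogen-nitrogen bond stays in place throughout, and so does the double bond between C8 and its oxygen. No hydrogen changes its atom. What is new in the product, `C[CH:6](C)[N:2]1[C:8](=O)[N:5]1C`, is a three-membered ring of N5, C8 and N2, with a carbonyl group at C8; N5 now bears the methyl group and N2 the isopropyl group.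

Barriers from the minimum at the reactant end of the path, in electronic energy, in the gas phase, on geometries optimised at B3LYP-D3(BJ)/def2-SVP.

88.1 kcal/mol at B3LYP/def2-SVP, 87.3 kcal/mol at B3LYP-D3(BJ)/def2-SVP: this step's barrier moves by -0.8 kcal/mol between the two.

That move has a median of -0.6 kcal/mol in its class (101 steps computed alike) and runs from -1.7 kcal/mol to +0.2 kcal/mol in eight of ten: this step lies inside that span.

The barrier at B3LYP/def2-SVP with the class's median added came within 1.1 kcal/mol of the barrier at B3LYP-D3(BJ)/def2-SVP in eight of ten or more of these steps: allow for as much on a next step of the class.

On this step itself 88.1 kcal/mol with the median added gives 87.5 kcal/mol, 0.2 kcal/mol from the 87.3 kcal/mol at B3LYP-D3(BJ)/def2-SVP: within that allowance; with nothing added the two barriers lie 0.8 kcal/mol apart; this step is one of the 101 steps counted.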